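For the step drawn here, which bonds are made and lost, and how does it stand in its class when two levels of theory are set side by side? The reaction as drawn is `CC(=O)[CH:4]=[N+:5]=[N-:6].COC[C:8](C)=[S:7]>>COC[C@@:8]1(C)[N:6]=[N:5][C@@H:4](C(C)=O)[S:7]1`. On the left, C4 carries one hydrogen and an acetyl group and is doubly bonded to N5, which bears a formal positive charge and is joined to the terminal N6 with its formal negative charge; this molecule is the diazo ketone `CC(=O)[CH:4]=[N+:5]=[N-:6]`. Its partner, the thioketone `COC[C:8](C)=[S:7]`, has a methyl group and a methoxymethyl group on C8, which is doubly bonded to S7. As drawn, from left to right, this step is a 1,3-dipolar cycloaddition of a diazo compound to a thiocarbonyl group. The product, `COC[C@@:8]1(C)[N:6]=[N:5][C@@H:4](C(C)=O)[S:7]1`, is a five-membered ring of one sulfur, two nitrogens and two carbons, and it carries no formal charges. Two bonds are new on the product side: C4-S7 forms, and N6-C8 forms. C4-N5 drops to a single bond, and S7-C8 drops to a single bond. C4 and C8 are both stereocentres in the product, each drawn with a defined configuration. Only the level of the energy changes: the geometries are those of B3LYP-D3(BJ)/def2-SVP; the comparison is of electronic energies in the gas phase; by reaction energy is meant the difference between the separate, relaxed molecules of the two sides. For this step the calculation gives a reaction energy of -15.6 kcal/mol at B3LYP/def2-SVP and of -24.6 kcal/mol at B3LYP-D3(BJ)/def2-SVP: a shift of -9.0 kcal/mol. In this class, with 71 steps counted, the shift has a median of -8.1 kcal/mol, eight of ten from -9.5 kcal/mol to -6.2 kcal/mol; this step, one of those counted, lies inside that span. For a further step in this class, the reaction energy at B3LYP-D3(BJ)/def2-SVP is estimated as the one at B3LYP/def2-SVP less 8.1 kcal/mol, with a margin of 1.9 kcal/mol, that span's farthest reach from its median; what the margin covers is the shift's spread among the counted steps, not the error of either level. For this step the rule yields -15.6 kcal/mol less 8.1 kcal/mol, that is -23.7 kcal/mol, where B3LYP-D3(BJ)/def2-SVP gives -24.6 kcal/mol, a gap of 0.9 kcal/mol, inside the margin.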